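How high is the barrier for `Fc1ccccc1[C:6]#[N+:3][S-:5].C[CH:2]=[CH2:8]>>C[C@H:2]1[S:5][N:3]=[C:6](c2ccccc2F)[CH2:8]1`, and what has to happen to the bonds on the way there?

Let us start with the bonds. Two new bonds have to be made: C6-C8 forms, and S5-C2 forms. No bond breaks outright. Instead C6-N3, drawn triple, drops to a double bond, and C8-C2, drawn double, drops to a single bond.

Now look at what each atom carries. The first reactant is a chain of three atoms, C6, N3 and S5, in that order. C6 bears a phenyl ring, and the fluorine stands on the ring carbon next to the one holding C6. N3 has a formal positive charge and S5 a formal negative one, and the sole bond of S5 is the one to N3. The second reactant is propene: C2 carries the methyl group and one hydrogen, and C8 is the methylene end.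

So both ends of the three-atom chain take a new bond, and each end of the propene double bond receives one. As drawn, S5 goes to C2, the carbon with the methyl group, and C6 goes to C8, the methylene end. Walk round the product: C2, S5, N3, C6, C8 and back to C2 make a five-membered ring, with sulfur bonded directly to nitrogen. The formal charges are gone from the drawing. The ring keeps one double bond, C6-N3, and C6 still holds the fluorophenyl ring. C8 is now a ring methylene. C2 is a stereocentre, and the product is drawn as one enantiomer.

With the structures clear, we can turn to the energy of getting there.

Each number in a solvent rests on single points at the gas-phase geometries, in electronic energy at B3LYP-D3(BJ)/def2-SVP, and is set against the gas phase; the barrier is counted from the complex of the two partners; up to 0.5 kcal/mol counts as about the same.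

For this step the calculation gives a barrier of 11.9 kcal/mol in the gas phase.

Both new bonds, C6-C8 and S5-C2, belong to this one step.

The conductor-like model raises the barrier by 0.3 kcal/mol in acetonitrile and raises it by 0.1 kcal/mol in toluene: both count as about the same as in the gas phase.

SMD raises the barrier by 0.1 kcal/mol in acetonitrile and raises it by 0.3 kcal/mol in toluene: both count as about the same as in the gas phase.

Which of the two continuum models is used, the conductor-like one or SMD, moves the barrier by no more than 0.5 kcal/mol for either solvent.

The charges are IAO charges.

The labelled atoms as drawn are C6, the carbon bearing the fluorophenyl ring, N3 and S5 of the three-atom chain, and C2 and C8 of propene; at them C6-C8 and S5-C2 form, C6-N3 drops to a double bond and C8-C2 drops to a single bond.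

At the transition state the labelled atoms bear about as much charge, signs aside, as at the reactant end of the path.

Of every 100 steps computed alike whose labelled atoms bear about as much charge, signs aside, at the transition state, acetonitrile in the conductor-like model lowers the barrier in 47, leaves it about the same in 35 and raises it in 18: this step is one of the 35 with about the same barrier; in SMD acetonitrile leaves this step's barrier about the same.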